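The four-membered ring of `O=[C:4]1[CH2:5][CH:7](C(F)(F)F)[CH2:9]1` holds one ketone and one substituent. The ketone carbon C4 carries the oxygen and is flanked by the two methylene carbons C5 and C9. C7 links those two methylene carbons and carries the trifluoromethyl group and one hydrogen. As drawn, from left to right, this step is a [2+2] cycloreversion of a cyclobutanone to a ketene and an alkene. The bonds C5-C7 and C9-C4 break. C5-C4 rises to a double bond in the ketene `C=C=O`. C7-C9 rises to a double bond in the alkene `[CH2:9]=[CH:7]C(F)(F)F`, and the trifluoromethyl group stays on C7.

The forecaster reasoned that giving up the four-membered ring should recover energy. It expected the costly ketene to offset that reward. It also expected the trifluoromethyl group to slightly destabilize the alkene. The forecaster concluded that the step should be clearly uphill. The forecaster pictured a strongly twisted transition state with partial diradical or zwitterionic character. It expected the barrier to stand well above the reaction energy. It also expected the trifluoromethyl group on C7 to raise the barrier somewhat, since that group should be unable to delocalize a developing positive charge.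

The level is ωB97M-V/def2-TZVP//B3LYP-D3(BJ)/def2-SVP in the gas phase and the energies are given in electronic energy, unless something else is named; a barrier is counted from the reactant at its lowest located minimum. The calculation finds a 63.2 kcal/mol barrier in electronic energy above the reactant at its lowest located minimum at ωB97M-V/def2-TZVP//B3LYP-D3(BJ)/def2-SVP in the gas phase. On the height of this climb, the blind forecast of 58.0 kcal/mol for the barrier in electronic energy above the reactant at its lowest located minimum at ωB97M-V/def2-TZVP//B3LYP-D3(BJ)/def2-SVP in the gas phase was 5.2 kcal/mol too low.

A chemist planning around this step will want the other kinds of energy too. Next comes a 60.9 kcal/mol barrier in electronic energy with zero-point energy above the reactant at its lowest located minimum at ωB97M-V/def2-TZVP//B3LYP-D3(BJ)/def2-SVP in the gas phase. Enthalpy gives a 61.1 kcal/mol barrier in enthalpy above the reactant at its lowest located minimum at ωB97M-V/def2-TZVP//B3LYP-D3(BJ)/def2-SVP in the gas phase. The free energy with every vibration treated as harmonic gives a 61.0 kcal/mol barrier in free energy (harmonic, 1 atm) above the reactant at its lowest located minimum at ωB97M-V/def2-TZVP//B3LYP-D3(BJ)/def2-SVP in the gas phase. Giving the softest vibrations their own treatment yields a 60.7 kcal/mol barrier in free energy (low modes after Grimme, 1 atm) above the reactant at its lowest located minimum at ωB97M-V/def2-TZVP//B3LYP-D3(BJ)/def2-SVP in the gas phase.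

The standard state of a free energy is the reference pressure or concentration at which each gaseous or dissolved species is counted. Counted by concentration, the harmonic route gives a 61.0 kcal/mol barrier in free energy (harmonic, 1 M) above the reactant at its lowest located minimum at ωB97M-V/def2-TZVP//B3LYP-D3(BJ)/def2-SVP in the gas phase. The same footing with the softest vibrations treated separately gives a 60.7 kcal/mol barrier in free energy (low modes after Grimme, 1 M) above the reactant at its lowest located minimum at ωB97M-V/def2-TZVP//B3LYP-D3(BJ)/def2-SVP in the gas phase.

That leaves the two sides of the equation themselves. The ketene and the alkene, taken apart from each other, stand against the ring with a reaction energy in electronic energy between the separate, relaxed molecules of the two sides at ωB97M-V/def2-TZVP//B3LYP-D3(BJ)/def2-SVP in the gas phase that comes to 29.5 kcal/mol. The blind forecast of 27.0 kcal/mol for the reaction energy in electronic energy between the separate, relaxed molecules of the two sides at ωB97M-V/def2-TZVP//B3LYP-D3(BJ)/def2-SVP in the gas phase was 2.5 kcal/mol too low.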